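`Cl[C:5]([CH:2]=[CH2:6])=[CH2:7].COC(=O)[C:4](Cl)=[CH2:8]`

The ring to keep my eye on has six atoms, C2, C5, C7, C8, C4 and C6, and it comes from two molecules: `Cl[C:5]([CH:2]=[CH2:6])=[CH2:7].COC(=O)[C:4](Cl)=[CH2:8]>>COC(=O)[C@:4]1(Cl)[CH2:6][CH:2]=[C:5](Cl)[CH2:7][CH2:8]1`. One molecule is an open-chain diene: C7 is double-bonded to C5, C5 single-bonded to C2, and C2 double-bonded to C6. C6 and C7 are its methylene ends, C2 and C5 its inner carbons; chlorine sits on C5, hydrogen on C2. The other molecule is an alkene, a methyl ester: C8 is a methylene end, and C4 carries a chlorine and the ester group, attached through its carbonyl carbon. The two molecules join at both ends: C6-C4 forms on one side and C7-C8 forms on the other. Inside the ring, C6-C2, C5-C7 and C4-C8 each drop to a single bond, and C2-C5 rises to a double bond. The transition state is endo, with the methoxycarbonyl group as reference group, and s-cis at the carbonyl group on C4. What is new in the product is a six-membered carbon ring, where C4 is a ring carbon bearing chlorine and the ester group, and C5 a ring alkene carbon bearing chlorine.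

A card (a summary in numbers, counted over reactions of one class) of this reaction's class rests on 42 reactions that we have computed ourselves; each is, as drawn, a Diels-Alder reaction; without exception they pair a 2-substituted open-chain diene with a 1,1-disubstituted alkene; of each the card counts the path that puts the dienophile's carbonyl, cyano or nitro group endo (under the diene, towards its two inner carbons) and places the carbon that bears it 1,4 to the diene's substituted carbon on the new ring. Energies are electronic energies at ωB97M-V/def2-TZVP//B3LYP-D3(BJ)/def2-SVP in the gas phase; a barrier counts from the separated molecules. The card's median barrier is 16.1 kcal/mol, and eight of ten of its barriers lie between 12.9 kcal/mol and 18.7 kcal/mol. Tried on its own members, each left out in turn, the median of the others misses the calculated barrier by 1.8 kcal/mol on the mean; 60% of these estimates lie within two kcal/mol. For this reaction, left out of the count, the card says 16.1 kcal/mol. This reaction's own calculation finds a barrier of 16.9 kcal/mol. That lies inside the span of the card's middle eight tenths. 0.8 kcal/mol too low: so the estimate came out, a miss smaller than the card's mean error of 1.8 kcal/mol. At the saddle point, in eight of ten of the card's reactions C6-C4 measures between 2.52 Å and 2.87 Å; the card's estimate is 2.70 Å, the calculated length 2.62 Å; in eight of ten of the card's reactions C7-C8 measures between 1.97 Å and 2.08 Å; the card's estimate is 2.02 Å, the calculated length 2.02 Å. Which of the two forming bonds is the longer, the estimate has right: C6-C4.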